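`C[CH:4]=[N+:1]=[N-:3].C[C:9]#[C:5]c1ccco1`

Five atoms make up the ring in which the bonds change: C4, N1 and N3 come from the diazo compound, and C5 and C9 come from the alkyne, which carries a methyl group on C9 and a furan ring on C5. The reaction as drawn is `C[CH:4]=[N+:1]=[N-:3].C[C:9]#[C:5]c1ccco1>>C[C@@H:4]1[N:1]=[N:3][C:5](c2ccco2)=[C:9]1C`. As drawn, from left to right, this step is a 1,3-dipolar cycloaddition of a diazo compound to an alkyne. The ring closes through two new bonds, C4-C9 and N3-C5. C4-N1 drops to a single bond, and C9-C5 drops from a triple to a double bond. A saddle point stands between the two ends of this step, and several numbers can be quoted for its height. How high is it in bare electronic energy? What do the other kinds of energy give? And what happens to the number when other levels are applied to the same geometries?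

What follows is electronic energy at ωB97M-V/def2-TZVP on geometries from B3LYP-D3(BJ)/def2-SVP in the gas phase, with each barrier counted from the separated molecules, wherever nothing else is named. For this saddle point the calculation gives a 16.2 kcal/mol barrier at ωB97M-V/def2-TZVP//B3LYP-D3(BJ)/def2-SVP in the gas phase, in electronic energy, above the separated molecules.

Zero-point energy is the energy that the vibrations of a molecule keep even in their lowest state. Once this term enters, the saddle point stands at a 17.4 kcal/mol barrier at ωB97M-V/def2-TZVP//B3LYP-D3(BJ)/def2-SVP in the gas phase, in electronic energy with zero-point energy, above the separated molecules. On the geometries' own level, the barrier, counted from the separated molecules, rises by 1.2 kcal/mol when electronic energy with zero-point energy takes the place of electronic energy at B3LYP-D3(BJ)/def2-SVP in the gas phase. Enthalpy is the next kind of energy, and it brings a 16.8 kcal/mol barrier at ωB97M-V/def2-TZVP//B3LYP-D3(BJ)/def2-SVP in the gas phase, in enthalpy, above the separated molecules. The comparison on the geometries' own level runs likewise: the barrier, counted from the separated molecules, moves by 0.6 kcal/mol when enthalpy takes the place of electronic energy at B3LYP-D3(BJ)/def2-SVP in the gas phase: the two values count as about the same. Free energy comes next, and the harmonic treatment yields a 30.1 kcal/mol barrier at ωB97M-V/def2-TZVP//B3LYP-D3(BJ)/def2-SVP in the gas phase, in free energy (harmonic, 1 atm), above the separated molecules. On the geometries' own level, the barrier, counted from the separated molecules, rises by 13.9 kcal/mol when free energy (harmonic, 1 atm) takes the place of electronic energy at B3LYP-D3(BJ)/def2-SVP in the gas phase. The low modes can be handled in another way, and this treatment yields a 30.5 kcal/mol barrier at ωB97M-V/def2-TZVP//B3LYP-D3(BJ)/def2-SVP in the gas phase, in free energy (low modes after Grimme, 1 atm), above the separated molecules. The standard state is the last thing to vary. With the harmonic treatment the calculation arrives at a 28.2 kcal/mol barrier at ωB97M-V/def2-TZVP//B3LYP-D3(BJ)/def2-SVP in the gas phase, in free energy (harmonic, 1 M), above the separated molecules. With the low-mode treatment the figure is a 28.6 kcal/mol barrier at ωB97M-V/def2-TZVP//B3LYP-D3(BJ)/def2-SVP in the gas phase, in free energy (low modes after Grimme, 1 M), above the separated molecules.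

The geometries now stay fixed and the level of theory varies. Side by side, the barrier in electronic energy above the separated molecules in the gas phase, always with the saddle point and the minima on both sides as optimised at B3LYP-D3(BJ)/def2-SVP, comes to 13.3 kcal/mol at B3LYP-D3(BJ)/def2-SVP, 11.9 kcal/mol at B3LYP-D3(BJ)/6-31G(d), 14.7 kcal/mol at M06-2X/6-31G(d), 16.8 kcal/mol at ωB97X-D/6-311+G(d,p) and 16.2 kcal/mol at ωB97M-V/def2-TZVP. Each of three levels can be set against the level that supplied the geometries. The first comparison runs as follows: from B3LYP-D3(BJ)/def2-SVP to B3LYP-D3(BJ)/6-31G(d)//B3LYP-D3(BJ)/def2-SVP the barrier, counted from the separated molecules, falls by 1.4 kcal/mol; both barriers are in electronic energy in the gas phase. For the second pair, from B3LYP-D3(BJ)/def2-SVP to M06-2X/6-31G(d)//B3LYP-D3(BJ)/def2-SVP the barrier, counted from the separated molecules, rises by 1.4 kcal/mol; both barriers are in electronic energy in the gas phase. For the third pair, from B3LYP-D3(BJ)/def2-SVP to ωB97X-D/6-311+G(d,p)//B3LYP-D3(BJ)/def2-SVP the barrier, counted from the separated molecules, rises by 3.5 kcal/mol; both barriers are in electronic energy in the gas phase.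

The path ends at `CC1=C(c2ccco2)N=N[C@H]1C`, in which the five atoms form a closed ring. The step has a reaction energy of -48.7 kcal/mol at B3LYP-D3(BJ)/def2-SVP in the gas phase, in electronic energy, between the minima at the two ends of the path. It also has a reaction energy of -53.9 kcal/mol at ωB97M-V/def2-TZVP//B3LYP-D3(BJ)/def2-SVP in the gas phase, in electronic energy, between the minima at the two ends of the path.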